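For the step `CC(C)[C@@H]1[C@@H](C)[C@H:7]2[C:6](=O)[O:2][C@@H:1]1[CH:5]=[CH:4]2>>O=[C:6]=[O:2].CC(C)[C@@H]1[C@@H](C)[CH:7]=[CH:4][CH:5]=[CH:1]1`, what are the barrier, the lengths of the two breaking bonds at the transition state and the position of that transition state along the path?

On seeing the structures, the forecaster thought of the bridge leaving as carbon dioxide in one concerted move. In the reactant, C6 and O2 form a bridge from C7 to C1 across a six-membered carbocycle, and that ring carries a double bond between C4 and C5. An isopropyl group and a methyl group stand on the two other ring carbons. The bonds C7-C6 and C1-O2 break. C7-C4 and C5-C1 each rise to a double bond, C4-C5 drops to a single bond, and O2-C6 rises to a double bond. The step drawn here, read from left to right, is a retro-Diels-Alder loss of carbon dioxide from the bicyclic adduct of a 2-pyrone and an alkene.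

The forecaster reasoned that carbon dioxide is a very stable fragment and that the product diene is conjugated. It reasoned that the step should release energy for these reasons. The forecaster argued that two sigma bonds must be stretched before cyclic delocalisation in the transition state compensates. That cost was expected to fix the height of the barrier. The forecaster expected the two bonds to break unevenly. The forecaster reasoned that C1-O2 should be the less stretched bond because it is more polar and its oxygen can carry charge into the incipient carbon dioxide. The forecaster reasoned that C7-C6 should be stretched further as the weaker link. The forecaster concluded that the transition state should sit roughly midway, with the driving force balanced against the stretching of both bonds.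

Now the calculation. Energies are given in electronic energy at ωB97M-V/def2-TZVP//B3LYP-D3(BJ)/def2-SVP in the gas phase, unless something else is named, and a barrier is counted from the minimum at the reactant end of the path. Between the two ends of the path it finds a -3.8 kcal/mol reaction energy in electronic energy between the minima at the two ends of the path at ωB97M-V/def2-TZVP//B3LYP-D3(BJ)/def2-SVP in the gas phase. For the climb, with the saddle point and the minima on both sides kept as optimised at B3LYP-D3(BJ)/def2-SVP, the barrier in electronic energy above the minimum at the reactant end of the path in the gas phase comes to 30.7 kcal/mol at B3LYP-D3(BJ)/def2-SVP, 30.1 kcal/mol at B3LYP/6-31G(d), 29.8 kcal/mol at B3LYP-D3(BJ)/6-31G(d), 38.0 kcal/mol at ωB97X-D/def2-SVP and 37.5 kcal/mol at ωB97M-V/def2-TZVP. The blind forecast of 31.0 kcal/mol for the barrier in electronic energy above the minimum at the reactant end of the path at ωB97M-V/def2-TZVP//B3LYP-D3(BJ)/def2-SVP in the gas phase lies 6.5 kcal/mol under the calculated value.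

The saddle point has a single imaginary frequency of 484i cm-1. C7-C6 makes up 63% of the stretching of the two breaking bonds in the imaginary mode, and C1-O2 makes up 37% of the stretching of the two breaking bonds in the imaginary mode. The optimised structures have C7-C6 measuring 1.53 Å at the reactant end of the path and C7-C6 measuring 1.77 Å at the transition state. The forecast of 2.30 Å for C7-C6 is 0.53 Å longer than the calculated value. The other breaking bond shows C1-O2 measuring 1.46 Å at the reactant end of the path and C1-O2 measuring 2.21 Å at the transition state. The forecast of 2.05 Å for C1-O2 is 0.16 Å shorter than the calculated value.

How far have the bonds come at the saddle point? Bond orders are Wiberg bond orders in the IAO basis and charges are IAO charges, at B3LYP-D3(BJ)/def2-SVP. Within the carbocycle the saddle point has a C7-C4 bond order of 1.26 at the transition state, a C5-C1 bond order of 1.44 and a C4-C5 bond order of 1.45. In the bridge it has an O2-C6 bond order of 1.51. Of the two breaking bonds, the bond order of C1-O2 at the transition state, 0.26, is smaller than that of C7-C6, 0.60. C7-C6 has made 36% of its change in bond order at the transition state, and C1-O2 has made 71% of its change in bond order. C1-O2 is further along than C7-C6 at the transition state. On average the two breaking bonds stand at 54% of their change in bond order at the transition state. The blind forecast that the transition state would be central holds: this is a central transition state.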